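`C1COC([C:6]#[N+:4][S-:2])O1.CS[CH:8]=[CH2:3]`

The question is how far along its path the saddle point of this step lies, how that goes with the reaction energy, and whether the step goes with its class.

On the nitrile carbon C6 of `C1COC([C:6]#[N+:4][S-:2])O1` sits a dioxolane ring, joined through its acetal carbon, the ring carbon that stands between the two ring oxygens. C6 bears no other substituent. A triple bond joins C6 to N4, and N4 carries the formal positive charge. S2 stands at the end of the chain, bound to N4 alone, and carries the formal negative charge. The acetal ring has five members, two of them oxygen, and none of them bears a label. In `CS[CH:8]=[CH2:3]` a double bond joins C8 to C3. C8 bears the methylthio group, attached through its sulfur, and one hydrogen. C3 is a methylene end with two hydrogens and no other group. Two heteroatom patterns therefore stand near the carbons that change: the acetal oxygens lie one atom away from C6, and the sulfur of the methylthio group lies directly on C8.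

Written as one line, the step is `C1COC([C:6]#[N+:4][S-:2])O1.CS[CH:8]=[CH2:3]>>CS[C@@H:8]1[C:6](C2OCCO2)=[N:4][S:2][CH2:3]1`.

As drawn, from left to right, this step is a 1,3-dipolar cycloaddition of a nitrile sulfide to an alkene.

Two bonds form, C6-C8 and S2-C3, and no bond breaks as drawn. C6-N4 drops to a double bond, and C8-C3 drops to a single bond. The sulfur-nitrogen bond stands on both sides of the arrow. C8 is joined to C6 and C3 is joined to S2, so a ring closes, and its atoms run C8, C6, N4, S2, C3. The new ring has five members. The formal charges of the left side are gone from the product, `CS[C@H:8]1[CH2:3][S:2][N:4]=[C:6]1C1OCCO1`. The carbon end of the three-atom chain binds the substituted alkene carbon C8, and the sulfur end binds the methylene end C3. C6 keeps the acetal ring and C8 keeps the methylthio group and its hydrogen, so these two groups end on neighbouring ring carbons. C8 is drawn as a stereocentre in the product. C3 is now a ring methylene between S2 and C8.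

Energies are electronic, at B3LYP-D3(BJ)/def2-SVP in the gas phase, counted from the complex of the two partners; how far a bond has come means the share made of its change in Wiberg bond order between the path's two ends.

12.7 kcal/mol up to the saddle point, -38.8 kcal/mol from end to end of the path.

At the saddle point C6-C8 measures 2.18 Å (bond order 0.30) and S2-C3 measures 2.76 Å (bond order 0.27).

The 410 steps of its class, computed alike, have a median of 27% for how far the two forming bonds have come at the saddle point, and eight of ten lie between 22% and 32%; here it is 29% on the mean: this step lies inside that span.

Halved at the median of their reaction energies, -33.6 kcal/mol, these steps show a median of 26% at the saddle points of the more downhill half and of 29% in the other half: in this class the bonds have come less far at the saddle points of the more downhill steps; this step is of the more downhill half.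

Three classes computed alike, in the order of their median reaction energies, each with that median and with the median of how far the bonds have come at its saddle points: this step's own class, 410 steps: -33.6 kcal/mol, 27%; 90 steps of the kind a Wolff rearrangement: -23.2 kcal/mol, 40%; 128 steps of the kind a loss of dihydrogen from a five-membered ring (a 1,4-elimination across the ring): +10.1 kcal/mol, 47%.

A next step of this step's class has 5 points to allow for around the class's median: eight of ten or more of its steps keep within that; less far the more downhill that next step is. With the geometries unchanged, a better level, ωB97M-V/def2-TZVP, gives this step a reaction energy of -46.2 kcal/mol. At ωB97M-V/def2-TZVP the median reaction energy for this step's class would be about -44 kcal/mol in place of -33.6 kcal/mol. At ωB97M-V/def2-TZVP the median reaction energy for the Wolff rearrangement would be about -33 kcal/mol in place of -23.2 kcal/mol.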